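First sight of the structures: `C[C:1](C)=[CH2:2].[H]/N=[C:5](\C)[O:8]C>>[H]/N=[C:5](\C)[C:1](C)(C)[CH2:2][O:8]C`. The forecaster reasoned that the alkene would insert into the carbon-oxygen single bond of the other molecule. It pictured all three bond changes compressed into one event.

What do the drawn atoms offer? Partner A is `[H]/N=[C:5](\C)[O:8]C`, which bears C5 and O8, and partner B is `[CH2:2]=[C:1](C)C`, which bears C1 and C2. C5 carries the imine nitrogen, a methyl group and the methoxy oxygen O8. C1 bears two methyl groups and is doubly bonded to the methylene carbon C2. The drawing asks for C5-C1 and O8-C2 to form and for C5-O8 to break, and C1-C2 drops to a single bond. The reacting atoms C5, O8, C2 and C1 make a ring of four atoms at the transition state.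

How hard should this be? The forecaster judged a four-centre array to be an orbitally disfavoured arrangement for a thermal process. The forecaster thought that C5 would be an electrophilic carbon able to tolerate partial loss of O8. Its nitrogen lone pair should stabilise the positive character there. The forecaster reasoned that O8 would leave as a methoxide-like fragment. It also reasoned that positive charge on the alkene side would sit on the primary carbon C2. The two methyl groups on C1 could then give no help, and the alkene should be a poor nucleophile at C1. The forecaster concluded that these burdens should push the barrier up.

What shape should the saddle point have? The forecaster reasoned that a new carbon-carbon bond and a new carbon-oxygen bond, set against a lost carbon-oxygen bond and a lost pi bond, should leave the step moderately exothermic. Such a step should have its transition state roughly midway along the coordinate. The forecaster expected C5-O8 to be stretched well past its normal length. O8-C2 should be slightly longer than that at the saddle point.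

How high is the climb? Unless something else is named, an energy here is an electronic energy at ωB97M-V/def2-TZVP on geometries from B3LYP-D3(BJ)/def2-SVP in the gas phase, and a barrier is counted from the separated molecules. The cost can be split between the two molecules: the 39.3 kcal/mol of electronic energy to distort partner A, the 17.3 kcal/mol of electronic energy to distort partner B and the electronic interaction energy of 9.3 kcal/mol between them add up to the barrier of 65.9 kcal/mol in electronic energy above the separated molecules at B3LYP-D3(BJ)/def2-SVP in the gas phase. The calculation's figure for the step is a barrier in electronic energy above the separated molecules at ωB97M-V/def2-TZVP//B3LYP-D3(BJ)/def2-SVP in the gas phase that comes to 71.9 kcal/mol. The blind forecast of 52.0 kcal/mol for the barrier in electronic energy above the separated molecules at ωB97M-V/def2-TZVP//B3LYP-D3(BJ)/def2-SVP in the gas phase was 19.9 kcal/mol too low.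

Which pairing of frontier orbitals lies closer? The orbitals in play are the HOMO of partner A at -7.2 eV at B3LYP-D3(BJ)/def2-SVP and the LUMO of partner B at 0.5 eV at B3LYP-D3(BJ)/def2-SVP, and then the HOMO of partner B at -6.7 eV at B3LYP-D3(BJ)/def2-SVP and the LUMO of partner A at 0.8 eV at B3LYP-D3(BJ)/def2-SVP. The gap from the HOMO of partner A to the LUMO of partner B at B3LYP-D3(BJ)/def2-SVP, 7.7 eV, and the gap from the HOMO of partner B to the LUMO of partner A at B3LYP-D3(BJ)/def2-SVP, 7.5 eV, are about the same.

What kind of path is it? The calculation finds a single imaginary frequency of 733i cm-1, and the path has a single stage.

What do the bonds measure at the saddle point? Start with the bond that leaves C5. The path opens with C5-O8 measuring 1.35 Å at the reactant end of the path, and the optimised saddle point has C5-O8 measuring 1.62 Å at the transition state. The forecast of 1.95 Å for C5-O8 was 0.33 Å too long. The new bond at O8 closes the path with O8-C2 measuring 1.41 Å at the product end of the path, and the saddle point has O8-C2 measuring 1.80 Å at the transition state. The forecast of 2.05 Å for O8-C2 was 0.25 Å too long. The carbon-carbon contact completes the set, with C5-C1 measuring 2.01 Å and C5-C1 measuring 1.54 Å at the product end of the path.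

And the charges on the alkene carbons? Charges are IAO charges and bond orders are Wiberg bond orders in the IAO basis, at B3LYP-D3(BJ)/def2-SVP. The methylene carbon has a charge of -0.32 e on C2 at the reactant end of the path and a charge of -0.07 e on C2 at the transition state. The carbon with the two methyl groups has a charge of 0.05 e on C1 at the reactant end of the path and a charge of -0.08 e on C1 at the transition state.

How far along the path does the saddle point stand? The two bonds that form show C5-C1 with a bond order of 0.45 and O8-C2 with a bond order of 0.49, and the bond that breaks shows C5-O8 with a bond order of 0.65. The former double bond stands at C1-C2 with a bond order of 1.25. The three forming and breaking bonds have made 46% of their change in bond order on average. The blind forecast that the transition state would be central holds: the saddle point is central.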